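`C=C1O[CH2:7][C:9](=O)[NH:4][C:6]1=O`

Four atoms carry all the bond changes here: C7, C9, N4 and C6, and at the saddle point they close up into a ring of four reacting atoms. Note to self on how to read it off the structures. The reactant `C=C1O[CH2:7][C:9](=O)[NH:4][C:6]1=O` is a six-membered ring holding an ether oxygen, the methylene C7, the carbonyl carbon C9, the nitrogen N4 with its hydrogen, the second carbonyl carbon C6, and the carbon that bears the exocyclic methylene group. C9 and N4 sit side by side in that ring, held on one side by C7 and on the other by C6. To cut them out as a separate molecule, C7-C9 breaks and N4-C6 breaks. The two loose ends then join: C7-C6 forms. In the drawn structures N4-C9 rises to a double bond. What is left is `C=C1O[CH2:7][C:6]1=O`, a four-membered ring of oxygen and three carbons that keeps its carbonyl group and its exocyclic methylene group, plus the small fragment `O=[C:9]=[NH:4]`.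

The saddle point and the minima on both sides of it were optimised at B3LYP-D3(BJ)/def2-SVP; every other level is a single point on those geometries.

Questions to keep open while reading the numbers. How high is the barrier for this extrusion? What does each of the other levels make of the same saddle point? How many kcal/mol separate each of them from the geometry's own level?

Convention before any energy: barriers are counted from the minimum at the reactant end of the path; unless something else is named they are given in electronic energy, in the gas phase, at B3LYP-D3(BJ)/def2-SVP.

For the height of the climb out of the six-membered ring, the barrier in electronic energy above the minimum at the reactant end of the path in the gas phase, always with the saddle point and the minima on both sides as optimised at B3LYP-D3(BJ)/def2-SVP, comes to 97.4 kcal/mol at B3LYP-D3(BJ)/def2-SVP, 97.6 kcal/mol at B3LYP/def2-SVP, 99.2 kcal/mol at M06-2X/def2-TZVP and 97.8 kcal/mol at ωB97M-V/def2-TZVP.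

Reaction energies next, same order of levels. The geometry's own level has a reaction energy in electronic energy between the minima at the two ends of the path at B3LYP-D3(BJ)/def2-SVP in the gas phase that comes to 39.5 kcal/mol. Leaving out the correction term yields a reaction energy in electronic energy between the minima at the two ends of the path at B3LYP/def2-SVP//B3LYP-D3(BJ)/def2-SVP in the gas phase that comes to 36.7 kcal/mol. The next single points give a reaction energy in electronic energy between the minima at the two ends of the path at M06-2X/def2-TZVP//B3LYP-D3(BJ)/def2-SVP in the gas phase that comes to 38.3 kcal/mol. The last set comes with a reaction energy in electronic energy between the minima at the two ends of the path at ωB97M-V/def2-TZVP//B3LYP-D3(BJ)/def2-SVP in the gas phase that comes to 37.0 kcal/mol.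

Now the shifts of the barrier, one level at a time. Set against B3LYP-D3(BJ)/def2-SVP, B3LYP/def2-SVP//B3LYP-D3(BJ)/def2-SVP moves the barrier, counted from the minimum at the reactant end of the path, by 0.1 kcal/mol, which counts as about the same, both in electronic energy in the gas phase. Set against B3LYP-D3(BJ)/def2-SVP, M06-2X/def2-TZVP//B3LYP-D3(BJ)/def2-SVP raises the barrier, counted from the minimum at the reactant end of the path, by 1.8 kcal/mol, both in electronic energy in the gas phase. Set against B3LYP-D3(BJ)/def2-SVP, ωB97M-V/def2-TZVP//B3LYP-D3(BJ)/def2-SVP moves the barrier, counted from the minimum at the reactant end of the path, by 0.4 kcal/mol, which counts as about the same, both in electronic energy in the gas phase.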